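I begin with what the forecaster could see and what it could not. It saw the structures, the bonds that change, the level and the medium. It saw no number from the calculation. Here is the step as drawn: `CC(C)O[C@H]1C[C@H:5]2[N:7]=[N:4][C@@H:1]1[CH:3]=[N:2]2>>CC(C)O[C@H]1C[CH:5]=[N:2][CH:3]=[CH:1]1.[N:4]#[N:7]`. As drawn, from left to right, this step is a retro-Diels-Alder loss of dinitrogen from the bridged adduct of an azine and an alkene or allene.

I read the drawing atom by atom. C1 is bonded to N4, to C3 and to the ring carbon that carries the isopropoxy group. C5 is bonded to N7, to N2 and to the methylene carbon. N4 and N7 form the azo bridge. C3 and N2 form the imine bridge. The third bridge is the isopropoxy carbon and the methylene carbon. So C1 and C5 are the two bridgehead carbons. C1-N4 breaks. N7-C5 breaks. The azo bridge leaves as dinitrogen, and N4-N7 rises to a triple bond. In the ring that stays, C1-C3 rises to a double bond and C5-N2 rises to a double bond. N2-C3 drops to a single bond. The ring left behind has six members, one of them nitrogen. That much is settled by the drawing.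

Now the forecaster's line of thought. The forecaster reasoned that the bridged frame kept both carbon-nitrogen bonds in the right arrangement. The forecaster reasoned that the release of the azo group into dinitrogen would keep the barrier down. The forecaster argued that C1 would enjoy the better stabilization, through conjugation into the imine unit. It judged that neither neighbouring group would strongly set the two bonds apart. It expected both bonds to be clearly stretched at the transition state, the one at C1 somewhat more. It expected a transition state roughly midway between the two ends of the path.

I take the geometry now, one breaking bond at a time. The reactant geometry has a C1-N4 distance of 1.52 Å at the reactant end of the path and an N7-C5 distance of 1.51 Å. The optimised saddle point has a C1-N4 distance of 1.85 Å at the transition state. The forecast of 2.15 Å for C1-N4 was 0.30 Å too long. Turning to the other breaking bond, the same structure has an N7-C5 distance of 1.78 Å. The forecast of 2.05 Å for N7-C5 was 0.27 Å too long. Side by side, N7-C5 at the transition state, 1.78 Å, is shorter than C1-N4, 1.85 Å.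

Distances are settled. Next I turn to the bonding, where bond orders are Wiberg bond orders in the IAO basis and charges are IAO charges, at B3LYP-D3(BJ)/def2-SVP. The bond order of C1-N4 at the transition state, 0.56, and that of N7-C5, 0.60, are about the same. The three ring bonds carry a bond order of 1.25 for C1-C3 at the transition state, a bond order of 1.26 for C5-N2 and a bond order of 1.58 for N2-C3. The departing pair of nitrogens has a bond order of 2.34 for N4-N7.

How far have the breaking bonds come? C1-N4 has made 40% of its change in bond order. N7-C5 has made 35% of its change in bond order. On average the two breaking bonds stand at 37% of their change in bond order. The blind forecast that the transition state would be central does not hold: the transition state is early. At the transition state, C1-N4 and N7-C5 are about equally far along, with a synchronicity of 0.94 at the transition state. The path has a single stage.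

That leaves the energy, and I fix the convention now. Unless something else is named, barriers are counted from the minimum at the reactant end of the path and given in electronic energy, in the gas phase, at ωB97M-V/def2-TZVP//B3LYP-D3(BJ)/def2-SVP. For the overall change the calculation gives a reaction energy that comes to -36.3 kcal/mol between the minima at the two ends of the path, in electronic energy at ωB97M-V/def2-TZVP//B3LYP-D3(BJ)/def2-SVP in the gas phase.

What do the surroundings do to the climb? The barrier, counted from the reactant at its lowest located minimum, moves by 0.9 kcal/mol on the way from the gas phase into the SMD (solvation model based on density) continuum model of toluene, at B3LYP-D3(BJ)/def2-SVP, in electronic energy: the two values count as about the same. The barrier, counted from the reactant at its lowest located minimum, rises by 1.9 kcal/mol on the way from the gas phase into the SMD (solvation model based on density) continuum model of acetonitrile, at B3LYP-D3(BJ)/def2-SVP, in electronic energy.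

The height of the saddle point is the last question. One set of structures, the saddle point and the minima on both sides as optimised at B3LYP-D3(BJ)/def2-SVP, gives a barrier in electronic energy above the minimum at the reactant end of the path in the gas phase of 6.6 kcal/mol at B3LYP-D3(BJ)/def2-SVP, 9.4 kcal/mol at M06-2X/6-31G(d), 10.1 kcal/mol at PBE0-D3(BJ)/def2-SVP, 11.4 kcal/mol at ωB97X-D/def2-SVP and 10.1 kcal/mol at ωB97M-V/def2-TZVP. The blind forecast of 21.0 kcal/mol for the barrier in electronic energy above the minimum at the reactant end of the path at ωB97M-V/def2-TZVP//B3LYP-D3(BJ)/def2-SVP in the gas phase was 10.9 kcal/mol too high.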